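Let us read what is drawn: `c1coc([CH2:8][OH:4])n1.COC[N:1]=[CH2:2]>>c1coc([CH:8]=[O:4])n1.COC[NH:1][CH3:2]`. On the left stand two molecules. In the alcohol, C8 carries the oxygen O4 with its hydrogen H4, carries the hydrogen H8, carries one other hydrogen, and is bonded to a five-membered ring. That ring has one oxygen and one nitrogen, and C8 is attached to the ring carbon bonded to both of them. In the imine, N1 and C2 are joined by a double bond; C2 is a methylene end, and N1 carries a methoxymethyl group. On the right, the former H4 stands on N1 and the former H8 stands on C2, while the ring and the methoxymethyl group are the same as on the left. So two bonds break, H8-C8 and O4-H4, and two new bonds form, H8-C2 and H4-N1. C8-O4 rises to a double bond, and C2-N1 drops to a single bond.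

The step drawn here, read from left to right, is an uncatalysed transfer of two hydrogens from an alcohol to an imine. Both named hydrogens pass from the alcohol to the imine, and the atoms at stake are C8, O4, C2 and N1. Heights and positions along the path are what the drawing leaves open.

Before we write any height on the board, the setting, unless another is named: electronic energy, B3LYP-D3(BJ)/def2-SVP, the gas phase, with a barrier measured from the complex of the two partners. For the bonds, by bond order is meant the Wiberg bond order in the IAO basis, by charge the IAO charge. The path runs in one stage.

Let us take the path from the reactant end, with our eyes on H4 between O4 and N1 and on H8 between C8 and C2. In the calculation, once 24% of the stretch of the path in which the bonds change lies behind, the electronic energy at B3LYP-D3(BJ)/def2-SVP in the gas phase has come to 21.7 kcal/mol above the complex of the two partners; H8-C2 measures 1.72 Å (bond order 0.11), H4-N1 measures 1.47 Å (0.23), H8-C8 measures 1.13 Å (0.81), O4-H4 measures 1.02 Å (0.65).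

How high does the path reach at its summit? The calculation gives a barrier of 30.4 kcal/mol above the complex of the two partners, in electronic energy at B3LYP-D3(BJ)/def2-SVP in the gas phase, beside a barrier of 38.8 kcal/mol above the complex of the two partners, in electronic energy at ωB97M-V/def2-TZVP//B3LYP-D3(BJ)/def2-SVP in the gas phase.

Where on the way does that summit lie? The transition state is reached at 41% of the stretch of the path in which the bonds change. And how far have the four bonds changed in that structure? At the transition state the four forming and breaking bonds stand, on average, at 47% of their change in bond order; under 40% counts as early and over 60% as late, so it is central; the per cent of the stretch measures something else, the place on the way.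

Now back to C2 and N1, the two atoms that take up hydrogen, and to C8 and O4, the two that give it up. At the next point we take, once 73% of the stretch of the path in which the bonds change lies behind, the electronic energy at B3LYP-D3(BJ)/def2-SVP in the gas phase has come to 11.5 kcal/mol above the complex of the two partners; H8-C2 measures 1.13 Å (bond order 0.84), H4-N1 measures 1.02 Å (0.81), H8-C8 measures 1.78 Å (0.10), O4-H4 measures 1.65 Å (0.09). The path goes on beyond the point at 73% of that stretch: the energy there is still 17.2 kcal/mol above the minimum at the product end of the path. The calculation finds a reaction energy of -5.7 kcal/mol between the minima at the two ends of the path, in electronic energy at B3LYP-D3(BJ)/def2-SVP in the gas phase.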